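`C[N+:9](=[CH2:4])[N-:6]C(=O)C(F)(F)F.FC[C:8]#[CH:5]`

Start with what sits on the reacting atoms. C4 is a bare methylene joined by a double bond to N9, which carries a methyl group and a formal positive charge. N9 is joined to N6, which carries a formal negative charge and a trifluoroacetyl group. On the alkyne, C5 carries one hydrogen and C8 carries the fluoromethyl group. The reaction as drawn is `C[N+:9](=[CH2:4])[N-:6]C(=O)C(F)(F)F.FC[C:8]#[CH:5]>>C[N:9]1[CH2:4][CH:5]=[C:8](CF)[N:6]1C(=O)C(F)(F)F`. As drawn, from left to right, this step is a 1,3-dipolar cycloaddition of an azomethine imine to an alkyne. Two new bonds form, C4-C5 and N6-C8. C4-N9 drops to a single bond. C5-C8 is drawn triple on the left and double on the right. The product is a five-membered ring with one carbon-carbon double bond.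

The forecaster reasoned that the trifluoroacetyl group should pull electron density from the anionic nitrogen, and that this should raise the barrier. It reasoned that the fluoromethyl group would leave the triple bond slightly electron-poor, and that this would be a weak effect. The forecaster thought alkynes would be stiffer and less reactive than alkenes here. It assumed that the ends of the dipole would have to bend. The forecaster inferred a barrier from these points. For the overall energy change, the forecaster reasoned that trading a bond of the alkyne and the double bond of the dipole for two new single bonds should release energy, and that losing the separated charges should add to it.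

So what does the calculation give? The setting, unless another is named: electronic energy, ωB97M-V/def2-TZVP//B3LYP-D3(BJ)/def2-SVP, the gas phase, with a barrier measured from the separated molecules. The climb to the saddle point comes to a 12.4 kcal/mol barrier in electronic energy above the separated molecules at ωB97M-V/def2-TZVP//B3LYP-D3(BJ)/def2-SVP in the gas phase. The blind forecast of 18.0 kcal/mol for the barrier in electronic energy above the separated molecules at ωB97M-V/def2-TZVP//B3LYP-D3(BJ)/def2-SVP in the gas phase proved 5.6 kcal/mol too high.

Now the other ways of quoting the same saddle point. With zero-point energy it stands at a 13.1 kcal/mol barrier in electronic energy with zero-point energy above the separated molecules at ωB97M-V/def2-TZVP//B3LYP-D3(BJ)/def2-SVP in the gas phase. Enthalpy gives a 12.7 kcal/mol barrier in enthalpy above the separated molecules at ωB97M-V/def2-TZVP//B3LYP-D3(BJ)/def2-SVP in the gas phase. Free energy gives a 26.3 kcal/mol barrier in free energy (harmonic, 1 atm) above the separated molecules at ωB97M-V/def2-TZVP//B3LYP-D3(BJ)/def2-SVP in the gas phase. Going from electronic energy to free energy (harmonic, 1 atm) at B3LYP-D3(BJ)/def2-SVP in the gas phase raises the barrier, counted from the separated molecules, by 13.9 kcal/mol.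

The treatment of low modes after Grimme gives each vibration an entropy between that of a harmonic oscillator and that of a free rotor, closer to the rotor the softer the vibration, while zero-point energy and enthalpy stay harmonic. With that treatment the saddle point stands at a 26.5 kcal/mol barrier in free energy (low modes after Grimme, 1 atm) above the separated molecules at ωB97M-V/def2-TZVP//B3LYP-D3(BJ)/def2-SVP in the gas phase. A change of standard state brings a 24.4 kcal/mol barrier in free energy (harmonic, 1 M) above the separated molecules at ωB97M-V/def2-TZVP//B3LYP-D3(BJ)/def2-SVP in the gas phase and, with the low modes treated after Grimme, a 24.6 kcal/mol barrier in free energy (low modes after Grimme, 1 M) above the separated molecules at ωB97M-V/def2-TZVP//B3LYP-D3(BJ)/def2-SVP in the gas phase.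

Then comes the product. The path's two ends show a -66.0 kcal/mol reaction energy in electronic energy between the minima at the two ends of the path at ωB97M-V/def2-TZVP//B3LYP-D3(BJ)/def2-SVP in the gas phase. The same ends carry a -66.0 kcal/mol reaction energy in electronic energy between the minima at the two ends of the path at B3LYP-D3(BJ)/def2-SVP in the gas phase. The whole step comes to a -61.6 kcal/mol reaction energy in electronic energy between the separate, relaxed molecules of the two sides at ωB97M-V/def2-TZVP//B3LYP-D3(BJ)/def2-SVP in the gas phase. The blind forecast of -45.0 kcal/mol for the reaction energy in electronic energy between the separate, relaxed molecules of the two sides at ωB97M-V/def2-TZVP//B3LYP-D3(BJ)/def2-SVP in the gas phase proved 16.6 kcal/mol too high.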